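You have one bond to make and one to break in `CCO/[C:9]([CH3:4])=[CH:8]/[C:7](C)=[N:3]/C>>CCO[C:9](=[CH2:4])/[CH:8]=[C:7](/C)[NH:3]C`: H4-N3 forms and H4-C4 breaks. Read along the chain. H4 stands on the methyl carbon C4, C4 is joined to C9, which also carries the ethoxy group, C9 is double-bonded to C8, C8 is joined to C7, and C7 is double-bonded to N3. What becomes of the bonds in between? C4-C9 rises to a double bond, C9-C8 drops to a single bond, C8-C7 rises to a double bond and C7-N3 drops to a single bond. The step drawn here, read from left to right, is a [1,5] sigmatropic shift of hydrogen from a methyl group, cis to the imine carbon and facing the lone pair of nitrogen, to the nitrogen of a 1-azadiene, giving a dienamine.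

You now have the step; what does it cost? The saddle point and the minima on both sides were optimised at B3LYP-D3(BJ)/def2-SVP, and each other level you meet here is a single point on those geometries. Two questions stay open: how high is the barrier, and how large is the reaction energy, level by level? Unless something else is named, barriers are counted from the reactant at its lowest located minimum and given in electronic energy, in the gas phase, at B3LYP-D3(BJ)/def2-SVP.

Begin with the level of the optimisation, where the hydrogen crosses a 23.5 kcal/mol barrier in electronic energy above the reactant at its lowest located minimum at B3LYP-D3(BJ)/def2-SVP in the gas phase. The step closes with a reaction energy of 0.1 kcal/mol in electronic energy between the reactant and the product, each at its lowest located minimum at B3LYP-D3(BJ)/def2-SVP in the gas phase. Its namesake on the same basis set comes next, with a 24.7 kcal/mol barrier in electronic energy above the reactant at its lowest located minimum at B3LYP/def2-SVP//B3LYP-D3(BJ)/def2-SVP in the gas phase and a reaction energy of 0.4 kcal/mol in electronic energy between the reactant and the product, each at its lowest located minimum at B3LYP/def2-SVP//B3LYP-D3(BJ)/def2-SVP in the gas phase. How far is that from where you started? With B3LYP-D3(BJ)/def2-SVP as the reference, B3LYP/def2-SVP//B3LYP-D3(BJ)/def2-SVP gives a barrier, counted from the reactant at its lowest located minimum, that is 1.2 kcal/mol higher, in electronic energy in the gas phase.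

Change the functional and keep the basis set once again: the calculation gives a 21.6 kcal/mol barrier in electronic energy above the reactant at its lowest located minimum at PBE0-D3(BJ)/def2-SVP//B3LYP-D3(BJ)/def2-SVP in the gas phase, beside a reaction energy of -0.3 kcal/mol in electronic energy between the reactant and the product, each at its lowest located minimum at PBE0-D3(BJ)/def2-SVP//B3LYP-D3(BJ)/def2-SVP in the gas phase. And the shift this time? With B3LYP-D3(BJ)/def2-SVP as the reference, PBE0-D3(BJ)/def2-SVP//B3LYP-D3(BJ)/def2-SVP gives a barrier, counted from the reactant at its lowest located minimum, that is 1.9 kcal/mol lower, in electronic energy in the gas phase.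

Now take a third functional, still on that basis set, which comes to a 24.8 kcal/mol barrier in electronic energy above the reactant at its lowest located minimum at ωB97X-D/def2-SVP//B3LYP-D3(BJ)/def2-SVP in the gas phase with a reaction energy of 0.5 kcal/mol in electronic energy between the reactant and the product, each at its lowest located minimum at ωB97X-D/def2-SVP//B3LYP-D3(BJ)/def2-SVP in the gas phase. What is its shift? With B3LYP-D3(BJ)/def2-SVP as the reference, ωB97X-D/def2-SVP//B3LYP-D3(BJ)/def2-SVP gives a barrier, counted from the reactant at its lowest located minimum, that is 1.3 kcal/mol higher, in electronic energy in the gas phase.

Keep this functional and change the basis set, still on those geometries, and you arrive at a 26.8 kcal/mol barrier in electronic energy above the reactant at its lowest located minimum at ωB97X-D/def2-TZVP//B3LYP-D3(BJ)/def2-SVP in the gas phase, beside a reaction energy of 1.5 kcal/mol in electronic energy between the reactant and the product, each at its lowest located minimum at ωB97X-D/def2-TZVP//B3LYP-D3(BJ)/def2-SVP in the gas phase. Where does that leave you? With B3LYP-D3(BJ)/def2-SVP as the reference, ωB97X-D/def2-TZVP//B3LYP-D3(BJ)/def2-SVP gives a barrier, counted from the reactant at its lowest located minimum, that is 3.3 kcal/mol higher, in electronic energy in the gas phase.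

One functional remains, on that second basis set, with a 27.5 kcal/mol barrier in electronic energy above the reactant at its lowest located minimum at M06-2X/def2-TZVP//B3LYP-D3(BJ)/def2-SVP in the gas phase and a reaction energy of 0.9 kcal/mol in electronic energy between the reactant and the product, each at its lowest located minimum at M06-2X/def2-TZVP//B3LYP-D3(BJ)/def2-SVP in the gas phase. And its shift, the final one for you to note? With B3LYP-D3(BJ)/def2-SVP as the reference, M06-2X/def2-TZVP//B3LYP-D3(BJ)/def2-SVP gives a barrier, counted from the reactant at its lowest located minimum, that is 4.0 kcal/mol higher, in electronic energy in the gas phase.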